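`C[C:2](c1ccc(N2CCN(Cc3ccsc3)CC2)cc1)=[O:5].[IrH+:1]<-1<-2<-3<-4<-5(<-[c]6(C)[c-]2(C)[c]5(C)[c]4([c]36C)C)[O:4]CC[NH:7]1C`

We begin with the organic partner, a ketone whose carbonyl carbon C2 holds a methyl group and a benzene ring, with O5 as its oxygen, and on the board it is bonded to no atom of the iridium complex. Here is the whole step: `C[C:2](c1ccc(N2CCN(Cc3ccsc3)CC2)cc1)=[O:5].[IrH+:1]<-1<-2<-3<-4<-5(<-[c]6(C)[c-]2(C)[c]5(C)[c]4([c]36C)C)[O:4]CC[NH:7]1C>>C[C@H:2](c1ccc(N2CCN(Cc3ccsc3)CC2)cc1)[OH:5].[Ir+:1]<-1<-2<-3<-45([O:4]CC[N:7]5C)<-[c]5([c-]1([c]4([c]3(C)[c]52C)C)C)C`

At the para position of the benzene ring sits a piperazine ring, and the second nitrogen of that ring carries a thiophene through a methylene group. These outer rings bear no labels, and we set them aside for now.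

Next we read the metal. In the starting complex Ir1 bears pentamethylcyclopentadienyl and an amino alkoxide. The alkoxide oxygen is O4 and the amine nitrogen is N7; an ethylene bridge joins them, and together with Ir1 they close a chelate ring. N7 also holds a methyl group and H7, while Ir1 holds H1. On the far side of the step we find a secondary alcohol beside an iridium amido complex.

In kind, the step is a transfer of two hydrogens, one from iridium and one from nitrogen, to a carbonyl group. In the drawing C2-H1 and O5-H7 form while Ir1-H1 and N7-H7 break. A neural network potential named OrbMol v2 supplied both energies and geometries.

The drawing leaves us several questions. What charge does the whole carry? Do the two molecules stay apart or sit together? Which part of the ketone meets the metal complex? Do the hydride and the proton travel in step, or does one run ahead? How far has the carbonyl gone at the saddle point, and does the chelate stay on the metal?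

The whole is neutral, as the charges drawn on the metal and on its ring cancel. The two drawn molecules lie together as a single complex at the start and at the end. In the arrangement computed, the aromatic ring on C2 faces the ring ligand of Ir1. The hydride still bridges metal and carbon at the transition state, nearer to carbon, while the proton is on the move.

We follow H1 first. At the start Ir1-H1 is 1.60 Å, at the transition state 1.95 Å, and C2-H1 is 1.23 Å in the transition structure and 1.10 Å at the end. At the transition state the angle Ir1-H1-C2 comes to 155°.

Now we follow H7 along its own path. N7-H7 is 1.02 Å at the start and 1.15 Å in the transition structure, and O5-H7 is 0.98 Å at the end. The saddle-point length of O5-H7 is left out, as the method fixes it less well. The angle N7-H7-O5 measures 171° at the saddle point.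

We turn to the heavy atoms, first the carbonyl and then the chelate. O5-C2 reads 1.33 Å at the saddle point, against 1.22 Å at the start and 1.41 Å at the end. At the start Ir1-N7 is 2.16 Å, at the transition state 2.10 Å, at the end 1.96 Å, and at the start Ir1-O4 is 2.06 Å, at the saddle point 2.01 Å, at the end 1.97 Å.

With the shape on the board, we ask what the climb costs and where the second minimum lies. OrbMol v2 imitates ωB97M-V/def2-TZVPD, and a small network trained at that level on similar steps corrected its electronic energies. Zero-point energy is not part of the electronic energies, and a hydrogen moves in this step. Values are gas-phase electronic energy, counted from the starting form. On this scale we read a climb of 22.4 kcal/mol to the saddle point. Only one starting arrangement and conformer of the partners was followed. The second minimum sits 4.8 kcal/mol above the first. The earlier and later steps of the cycle were not calculated.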